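`CC/[C:6]([CH:10]=[CH2:2])=[CH:11]/[CH:9]=[CH:1]\[CH3:4]>>CC[C:6](=[CH:10]/[CH3:2])/[CH:11]=[CH:9]\[CH:1]=[CH2:4]`

`CCOC(=O)/[C:6]([CH:10]=[CH2:2])=[CH:11]/[CH:9]=[CH:1]\[CH3:4]>>CCOC(=O)[C:6](=[CH:10]/[CH3:2])/[CH:11]=[CH:9]\[CH:1]=[CH2:4]`

Each of the two reactions drawn here, read from left to right, is a [1,7]-sigmatropic hydrogen shift.

One change separates the two structures: the group on C6 is an ethyl group in the ethyl member and an ethoxycarbonyl group, an ethyl ester joined through its carbonyl carbon, in the ethoxycarbonyl member. The rest of the drawing carries the same atoms and labels in both. Each reactant is an open chain of seven carbons, read C4, C1, C9, C11, C6, C10, C2, with three carbon-carbon double bonds alternating with single bonds. C4 is a methyl end and C2 a methylene end. The bond changes are the same for both members: H4-C2 forms and H4-C4 breaks, so one hydrogen passes from one end of the chain to the other. Along the chain, C4-C1, C9-C11 and C6-C10 each rise to a double bond, and C1-C9, C11-C6 and C10-C2 each drop to a single bond. The changed group sits on neither carbon that gains or loses the hydrogen: C6 is two bonds from C2 and four from C4, with C10 and C11 as its chain neighbours. Each product is an open chain with three alternating double bonds, a methyl end at C2, a methylene end at C4, and its group on C6.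

All barriers here come from one level, B3LYP-D3(BJ)/def2-SVP, in the gas phase; either member's barrier starts from the reactant at its lowest located minimum; both kinds of energy are computed on one set of geometries, optimised at B3LYP-D3(BJ)/def2-SVP, with the harmonic frequencies from there; at 1.0 kcal/mol or less a gap counts as too close to call; the free energies are for 298.15 K, each molecule taken as an ideal gas at 1 atm.

In electronic energy, the ethyl member has a barrier of 22.9 kcal/mol and the ethoxycarbonyl member one of 20.7 kcal/mol: the ethoxycarbonyl member has the lower barrier, by 2.2 kcal/mol.

In free energy the barrier is 22.0 kcal/mol for the ethyl member and 20.2 kcal/mol for the ethoxycarbonyl member; the ethoxycarbonyl member's is the lower by 1.8 kcal/mol.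

The ethyl member's barrier moves by -0.9 kcal/mol from electronic energy to free energy, the ethoxycarbonyl member's by -0.5 kcal/mol; with its sign, as the ethoxycarbonyl member's barrier less the ethyl member's, the gap reads -2.2 kcal/mol and then -1.8 kcal/mol: a move of 0.4 kcal/mol.

Across 164 counted pairs of 66 reactions in this class, the median size of a barrier's move is 0.7 kcal/mol, that of a gap's move 0.3 kcal/mol; 0.7 kcal/mol or less is the move of eight gaps in ten; among the 102 pairs with a called gap in electronic energy the order is the same in free energy for 79, the other way round for none and too close to call for 23; the count takes in this pair too.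

Where a further pair of the class comes in, the gap in electronic energy stands for the gap in free energy, give or take 0.7 kcal/mol in eight cases of ten; a barrier by itself moves by 0.7 kcal/mol in the median, at least twice as far as a gap (0.3 kcal/mol); none of these numbers says how accurate the harmonic treatment is.

The gap of this pair moves by 0.4 kcal/mol, which lies within the 0.7 kcal/mol that covers eight cases of ten; the ethoxycarbonyl member has the lower barrier in electronic energy and in free energy alike: the order holds.

How often such an estimate holds was counted on some computed cases of the class; for further cases it may hold less often.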